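Read the structures as drawn: `CCCCC[C@@H](C#CC#CCO)[OH:8].CC(C)[C:5](=O)[n+:3]1ccc(N2CCCC2)cc1.CC(=O)[O-:2]>>CCCCC[C@@H](C#CC#CCO)[O:8][C:5](=O)C(C)C.CC(=O)[OH:2].c1c[n:3]ccc1N1CCCC1`.

What sits on the reacting atoms? The hydroxyl oxygen O8 carries H8 and stands on a stereocentre, a carbon that bears a pentyl chain and a chain of two triple bonds ending in a hydroxymethyl group. The carbonyl carbon C5 bears an isopropyl group and is bonded to N3, the positively charged nitrogen of the pyridinium ring. That ring carries a pyrrolidino group on the carbon opposite N3. O2 is an oxygen of the acetate, which carries the negative charge.

As drawn, the step is an acyl transfer from an acyl pyridinium ion to an alcohol, with a carboxylate taking the proton.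

Which bonds have to change? At the carbonyl carbon, O8-C5 forms and C5-N3 breaks. At the proton, O8-H8 breaks and H8-O2 forms.

What would one expect from these structures? The forecaster had the drawings, the changing bonds, the method and what was asked, and no number. It expected a tightly bound ion pair on the reactant side, and it reasoned that this binding should raise the barrier. The forecaster reasoned that a strong electrophile in the cation and a strong base in bare acetate should keep the barrier down. It expected the branched isobutyryl group and the secondary alcohol to add to the barrier. It thought the diyne would make the hydroxyl more acidic and O8 slightly less nucleophilic.

The forecaster expected C5 to approach tetrahedral at the transition state. It expected C5-N3 to be stretched there and to remain unbroken. The forecaster expected the proton to have moved well toward acetate. It reasoned that strong basicity should let deprotonation accompany attack, and it expected O8-H8 to be clearly stretched.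

What does the transition state look like? GFN2-xTB supplied the bond orders, of Wiberg's kind. The calculation yields C5-N3 of length 1.46 Å at the path's start and O8-H8 measuring 1.00 Å in the path's first minimum. The saddle point shows 1.98 Å for O8-C5 and 1.15 Å for H8-O2 and 1.53 Å for C5-N3 and 1.27 Å for O8-H8. C5 carries a bond order of 0.32 for O8-C5 and a bond order of 0.83 for C5-N3. H8 carries a bond order of 0.50 for H8-O2 and a bond order of 0.33 for O8-H8. At the nitrogen, the forecast of 1.70 Å for C5-N3 is 0.17 Å longer than the calculated value. The forecast of 1.20 Å for O8-H8 is 0.07 Å shorter than the calculated value.

What is the barrier? Barriers are counted from the minimum at the start of the path, in gas-phase electronic energy; at the reactant end the molecules form one complex. The neural network potential OrbMol v2 produced energies and structures. The potential was fitted to ωB97M-V with def2-TZVPD. Electronic energies were corrected by a small network taught on related steps at the potential's target DFT level. This step has a 9.3 kcal/mol barrier. The blind guess of 12.0 kcal/mol for the barrier lies 2.7 kcal/mol over the calculated value. Only one starting conformer and arrangement of the partners was followed.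

And the products? Here the calculation returns a reaction energy of -16.0 kcal/mol from one end of the path to the other, with the products still together as one complex. The electronic energies include no zero-point energy, while a hydrogen moves in this step. The path ends with the pyridine off the carbon, and a shallow adduct in between cannot be ruled out at the reference level.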